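`C/[N:1]=[N+:9](\C)[N-:3]c1ccc(F)cc1.Br[C:7]#[CH:2]`

N1 carries a methyl group, and so does the central N9, which bears the formal positive charge. N3 bears the formal negative charge and a fluorophenyl ring. On the other partner, C7 carries bromine and C2 carries hydrogen. The reaction as drawn is `C/[N:1]=[N+:9](\C)[N-:3]c1ccc(F)cc1.Br[C:7]#[CH:2]>>C[N:1]1[N:9](C)[N:3](c2ccc(F)cc2)[C:7](Br)=[CH:2]1`.

The step drawn here, read from left to right, is a 1,3-dipolar cycloaddition of an azimine to an alkyne.

Two bonds form, N1-C2 and N3-C7. The product has a five-membered ring of N1, N9, N3, C7 and C2.

What should the climb cost? The forecaster reasoned that azimines were high-energy, poorly delocalized dipoles. A small gap between the dipole's filled orbital and the alkyne's empty one should ease the attack, while the stiffness of an alkyne and the bromine at C7 should push the other way.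

What should the whole change release? Two strong carbon-nitrogen sigma bonds were expected to replace one carbon-carbon pi bond and the weak nitrogen-nitrogen pi bond of the dipole. The charge separation of the azimine should also vanish. The forecaster judged that this was strongly downhill, but three adjacent nitrogen lone pairs in the ring should eat into the gain.

How high is the barrier, then? What follows is electronic energy at ωB97M-V/def2-TZVP on geometries from B3LYP-D3(BJ)/def2-SVP in the gas phase wherever nothing else is named, with each barrier counted from the separated molecules. The calculation gives a 15.3 kcal/mol barrier in electronic energy above the separated molecules at ωB97M-V/def2-TZVP//B3LYP-D3(BJ)/def2-SVP in the gas phase. The blind forecast of 15.0 kcal/mol for the barrier in electronic energy above the separated molecules at ωB97M-V/def2-TZVP//B3LYP-D3(BJ)/def2-SVP in the gas phase was 0.3 kcal/mol too low, which counts as a hit.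

Does the starting point of the count matter? The two partners also form a complex at the reactant end of the path, and that minimum is a zero of its own. From there the saddle point stands at a 20.1 kcal/mol barrier in electronic energy above the complex of the two partners at ωB97M-V/def2-TZVP//B3LYP-D3(BJ)/def2-SVP in the gas phase. The geometry's own method offers a second look at the distance between the two zeros. Counted from the complex of the two partners the barrier in electronic energy at B3LYP-D3(BJ)/def2-SVP in the gas phase is 6.2 kcal/mol higher than counted from the separated molecules. One caution: in a basis of this size each partner borrows the other's basis functions once the two are close, which lowers the complex and the transition state by a few kcal/mol against the separated molecules (basis-set superposition).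

What happens when the structures stay fixed and the method changes? With the saddle point and the minima on both sides kept as optimised at B3LYP-D3(BJ)/def2-SVP, the barrier in electronic energy above the separated molecules in the gas phase comes to 11.2 kcal/mol at B3LYP-D3(BJ)/def2-SVP, 16.7 kcal/mol at M06-2X/def2-TZVP, 13.6 kcal/mol at PBE0-D3(BJ)/def2-TZVP, 14.2 kcal/mol at ωB97X-D/def2-SVP and 15.3 kcal/mol at ωB97M-V/def2-TZVP. Each of these can also be read as a shift from the starting method. In electronic energy in the gas phase, the change from B3LYP-D3(BJ)/def2-SVP to ωB97X-D/def2-SVP//B3LYP-D3(BJ)/def2-SVP raises the barrier, counted from the separated molecules, by 3.0 kcal/mol. In electronic energy in the gas phase, the change from B3LYP-D3(BJ)/def2-SVP to PBE0-D3(BJ)/def2-TZVP//B3LYP-D3(BJ)/def2-SVP raises the barrier, counted from the separated molecules, by 2.4 kcal/mol. In electronic energy in the gas phase, the change from B3LYP-D3(BJ)/def2-SVP to M06-2X/def2-TZVP//B3LYP-D3(BJ)/def2-SVP raises the barrier, counted from the separated molecules, by 5.5 kcal/mol.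

Where does the step lead? The path ends with a reaction energy of -48.8 kcal/mol in electronic energy between the minima at the two ends of the path at ωB97M-V/def2-TZVP//B3LYP-D3(BJ)/def2-SVP in the gas phase. The geometry's own method has a reaction energy of -46.0 kcal/mol in electronic energy between the minima at the two ends of the path at B3LYP-D3(BJ)/def2-SVP in the gas phase. The relaxed molecules show a reaction energy of -59.1 kcal/mol in electronic energy between the separate, relaxed molecules of the two sides at ωB97M-V/def2-TZVP//B3LYP-D3(BJ)/def2-SVP in the gas phase. The blind forecast of -40.0 kcal/mol for the reaction energy in electronic energy between the separate, relaxed molecules of the two sides at ωB97M-V/def2-TZVP//B3LYP-D3(BJ)/def2-SVP in the gas phase was 19.1 kcal/mol too high.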